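The question is how high the barrier of the step `COc1ccc(-c2noc([C@H]3CCC[N@+:5]3([CH2:2][CH:4]=[CH2:3])[O-:6])n2)cc1OC1CCCC1>>c1(noc([C@@H]2[N:5]([O:6][CH2:3][CH:4]=[CH2:2])CCC2)n1)-c1cc(OC2CCCC2)c(OC)cc1` is, and how long C2-N5 and C3-O6 are at its transition state.

The forecaster could see the structures and the bonds that change, and it could see no number of the calculation. In the reactant N5 bears a formal positive charge and O6 a formal negative charge, and C2 joins the allyl group to N5. In the product O6 is bonded to N5 and C3. C3-O6 forms and C2-N5 breaks; C3-C4 falls to a single bond and C4-C2 turns into a double bond. The reaction is a [2,3]-sigmatropic shift of an N-allyl amine oxide.

The forecaster reasoned that the step should neutralise the charge-separated nitrogen-oxygen unit and exchange a weak bond to cationic nitrogen for a carbon-oxygen bond. It expected that driving force and the cyclic electron flow to keep the barrier down. The forecaster argued that the oxide oxygen should be strongly nucleophilic in the gas phase. It expected the electron-poor oxadiazole ring on the carbon next to N5 to make N5 a better leaving centre and to weaken C2-N5 slightly. The forecaster thought that the same ring should make O6 a little less nucleophilic. It expected a small net lowering of the barrier from that ring. The forecaster reasoned that an exothermic step should have a fairly early and roughly synchronous transition state. It expected C2-N5 to be well stretched there. It expected C3-O6 to be long there with the product-like bond only partly developed.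

A neural network potential named OrbMol v2 supplied the energies and geometries. Barriers start from the minimum at the start of the path, in gas-phase electronic energy. The step has a 23.9 kcal/mol barrier. The blind guess of 17.0 kcal/mol for the barrier came out 6.9 kcal/mol too low. The step as drawn comes with a -12.4 kcal/mol reaction energy, between the minima at either end. The barrier rests on a single starting conformer.

GFN2-xTB provided the Wiberg bond orders. The forming and the breaking bond show a bond order of 0.45 for C3-O6 in the transition state and a bond order of 0.35 for C2-N5. Within the allyl unit the calculation shows a bond order of 1.49 for C4-C2 and a bond order of 1.41 for C3-C4. These bond orders put the transition state later than the fairly early one that the forecaster expected.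

For the bond to nitrogen, the optimised structures have C2-N5 measuring 1.51 Å at the reactant end and C2-N5 measuring 2.00 Å at the saddle. The guess of 2.00 Å for C2-N5 was right to the printed digit. The new carbon-oxygen bond shows a C3-O6 length of 1.43 Å in the path's last minimum and C3-O6 measuring 1.93 Å at the saddle point. The forecast of 2.10 Å for C3-O6 turned out 0.17 Å too long. The potential was fitted to ωB97M-V with def2-TZVPD. One shift fitted to DFT on steps of this kind lowered the energy of the saddle point by three tenths of a kcal/mol.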